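What sits on the atoms that have to react? The step as drawn is `CC[N+:2]#[C-:1].C[c:5]1[n:4][n:10][c:7](C)[n:9][n:11]1>>CC/[N:2]=[C:1]1\[C@:5]2(C)[N:4]=[N:10][C@@:7]1(C)[N:9]=[N:11]2`. On the left, C1 is the terminal carbon of the isocyanide, with a formal negative charge, and its one neighbour is N2, which has the formal positive charge and bears the ethyl group. In the six-membered ring of the other molecule, C5 and C7 stand opposite each other. Each bears a methyl group, and each has two ring nitrogens beside it: N4 and N11 at C5, N9 and N10 at C7.

The step drawn here, read from left to right, is a [4+1] cycloaddition of an isocyanide to a 1,2,4,5-tetrazine.

What must change to get from left to right? Two bonds form, C1-C5 and C1-C7, and C1 then bridges the ring across its two methyl-bearing carbons. N10-N4 and N11-N9 each rise to a double bond. C5-N4, C5-N11, N9-C7 and C7-N10 each drop to a single bond. C1-N2 stands as a double bond in the product, which carries no formal charges.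

A barrier is always a barrier at some level, so the first thing to pin down is the level. The saddle point and the minima on both sides were optimised at B3LYP-D3(BJ)/def2-SVP, and every other level here is a single point on those geometries. How high is the barrier, and what happens to the number when the level changes?

Unless something else is named, an energy here is an electronic energy at B3LYP-D3(BJ)/def2-SVP in the gas phase, and a barrier is counted from the separated molecules. For this step the calculation arrives at a barrier of 14.1 kcal/mol in electronic energy above the separated molecules at B3LYP-D3(BJ)/def2-SVP in the gas phase. What does another basis set give on those geometries? Single points on those geometries bring a barrier of 12.9 kcal/mol in electronic energy above the separated molecules at B3LYP-D3(BJ)/6-31G(d)//B3LYP-D3(BJ)/def2-SVP in the gas phase. The next question keeps that basis set and changes the functional. Here the calculation has a barrier of 14.5 kcal/mol in electronic energy above the separated molecules at M06-2X/6-31G(d)//B3LYP-D3(BJ)/def2-SVP in the gas phase.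

The other end of the step needs the same scrutiny. What separates the product from the two starting molecules? The optimised structures give a reaction energy in electronic energy between the separate, relaxed molecules of the two sides at B3LYP-D3(BJ)/def2-SVP in the gas phase that comes to -5.9 kcal/mol. With the other basis set, single points on those geometries bring a reaction energy in electronic energy between the separate, relaxed molecules of the two sides at B3LYP-D3(BJ)/6-31G(d)//B3LYP-D3(BJ)/def2-SVP in the gas phase that comes to -8.3 kcal/mol. With the other functional, the calculation has a reaction energy in electronic energy between the separate, relaxed molecules of the two sides at M06-2X/6-31G(d)//B3LYP-D3(BJ)/def2-SVP in the gas phase that comes to -7.7 kcal/mol.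

A sceptic still wants each barrier set against the level of the geometries: in which direction does it differ, and by how much? Going from B3LYP-D3(BJ)/def2-SVP to B3LYP-D3(BJ)/6-31G(d)//B3LYP-D3(BJ)/def2-SVP, in electronic energy in the gas phase, lowers the barrier, counted from the separated molecules, by 1.2 kcal/mol. For the last single point, going from B3LYP-D3(BJ)/def2-SVP to M06-2X/6-31G(d)//B3LYP-D3(BJ)/def2-SVP, in electronic energy in the gas phase, moves the barrier, counted from the separated molecules, by 0.4 kcal/mol, which counts as about the same.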